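`CCOC(=O)[C:9](=[CH2:1])[CH2:5][O:7][C:8](OC)=[S:4]`

S4-C1 has to form and O7-C5 has to break. I write the step out in full: `CCOC(=O)[C:9](=[CH2:1])[CH2:5][O:7][C:8](OC)=[S:4]>>CCOC(=O)[C:9]([CH2:1][S:4][C:8](OC)=[O:7])=[CH2:5]`. Now I read the two ends. On the left, O7 is bonded to C5, and S4 is the doubly bonded atom on C8. On the right, S4 is bonded to C1. So the chain S4, C8, O7, C5, C9, C1 links both reacting ends. S4-C8 drops to a single bond and C8-O7 rises to a double bond. C9-C1 drops to a single bond and C5-C9 rises to a double bond. The step drawn here, read from left to right, is a concerted [3,3] rearrangement of an O-allylic thiono compound to the S-allylic thiolo compound.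

Two questions are open. How high is the barrier of this step? And how many numbers can that one saddle point carry?

I need a convention before I answer. Energies are given in electronic energy at ωB97M-V/def2-TZVP//B3LYP-D3(BJ)/def2-SVP in the gas phase, unless something else is named, and a barrier is counted from the reactant at its lowest located minimum. On that footing, the calculation gives a barrier of 26.7 kcal/mol at ωB97M-V/def2-TZVP//B3LYP-D3(BJ)/def2-SVP in the gas phase, in electronic energy, above the reactant at its lowest located minimum.

Now I go through the kinds of energy, one at a time. With zero-point energy, I have a barrier of 25.5 kcal/mol at ωB97M-V/def2-TZVP//B3LYP-D3(BJ)/def2-SVP in the gas phase, in electronic energy with zero-point energy, above the reactant at its lowest located minimum. Enthalpy is next, and it gives a barrier of 25.2 kcal/mol at ωB97M-V/def2-TZVP//B3LYP-D3(BJ)/def2-SVP in the gas phase, in enthalpy, above the reactant at its lowest located minimum. Free energy then places the step at a barrier of 26.3 kcal/mol at ωB97M-V/def2-TZVP//B3LYP-D3(BJ)/def2-SVP in the gas phase, in free energy (harmonic, 1 atm), above the reactant at its lowest located minimum.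

Soft vibrations are the next matter. The treatment of low modes after Grimme gives each vibration an entropy between that of a harmonic oscillator and that of a free rotor, closer to the rotor the softer the vibration, while zero-point energy and enthalpy stay harmonic. With that treatment, I get a barrier of 26.1 kcal/mol at ωB97M-V/def2-TZVP//B3LYP-D3(BJ)/def2-SVP in the gas phase, in free energy (low modes after Grimme, 1 atm), above the reactant at its lowest located minimum.

The standard state is my last switch here. For the harmonic free energy, I now have a barrier of 26.3 kcal/mol at ωB97M-V/def2-TZVP//B3LYP-D3(BJ)/def2-SVP in the gas phase, in free energy (harmonic, 1 M), above the reactant at its lowest located minimum. For the low-mode free energy, I have a barrier of 26.1 kcal/mol at ωB97M-V/def2-TZVP//B3LYP-D3(BJ)/def2-SVP in the gas phase, in free energy (low modes after Grimme, 1 M), above the reactant at its lowest located minimum.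

Next I change the level and keep the geometries. Keeping the structures of the saddle point and of the minima on both sides as B3LYP-D3(BJ)/def2-SVP gave them, the barrier in electronic energy above the reactant at its lowest located minimum in the gas phase is 21.6 kcal/mol at B3LYP-D3(BJ)/def2-SVP, 26.9 kcal/mol at M06-2X/6-311+G(d,p), 28.3 kcal/mol at M06-2X/def2-TZVP and 26.7 kcal/mol at ωB97M-V/def2-TZVP. I take the shifts one by one, against the geometry's own level. From B3LYP-D3(BJ)/def2-SVP to M06-2X/6-311+G(d,p)//B3LYP-D3(BJ)/def2-SVP the barrier, counted from the reactant at its lowest located minimum, rises by 5.3 kcal/mol; both barriers are in electronic energy in the gas phase. For the other basis set, from B3LYP-D3(BJ)/def2-SVP to M06-2X/def2-TZVP//B3LYP-D3(BJ)/def2-SVP the barrier, counted from the reactant at its lowest located minimum, rises by 6.7 kcal/mol; both barriers are in electronic energy in the gas phase.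

Solvent comes last. At B3LYP-D3(BJ)/def2-SVP, in electronic energy, a conductor-like polarizable continuum model of toluene in place of the gas phase moves the barrier, counted from the reactant at its lowest located minimum, by 0.3 kcal/mol, which counts as about the same. I go on to the next shift. At B3LYP-D3(BJ)/def2-SVP, in electronic energy, the SMD (solvation model based on density) continuum model of toluene in place of the gas phase moves the barrier, counted from the reactant at its lowest located minimum, by 0.4 kcal/mol, which counts as about the same. I take another. At B3LYP-D3(BJ)/def2-SVP, in electronic energy, a conductor-like polarizable continuum model of acetonitrile in place of the gas phase moves the barrier, counted from the reactant at its lowest located minimum, by 0.5 kcal/mol, which counts as about the same. One more remains. At B3LYP-D3(BJ)/def2-SVP, in electronic energy, the SMD (solvation model based on density) continuum model of acetonitrile in place of the gas phase moves the barrier, counted from the reactant at its lowest located minimum, by 1.0 kcal/mol, which counts as about the same.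

Now I follow the step to its end. The step has a reaction energy of -18.0 kcal/mol at B3LYP-D3(BJ)/def2-SVP in the gas phase, in electronic energy, between the minima at the two ends of the path. It has a reaction energy of -20.0 kcal/mol at ωB97M-V/def2-TZVP//B3LYP-D3(BJ)/def2-SVP in the gas phase, in electronic energy, between the minima at the two ends of the path.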